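`C[C:3](O)([OH:7])[CH:1](C)[C:9](O)=[O:5]`

Two hydroxyl groups and a methyl group sit on C3 in the reaction `C[C:3](O)([OH:7])[CH:1](C)[C:9](O)=[O:5]>>C[C:3](O)=[O:7].C[CH:1]=[C:9](O)[OH:5]`, and the neighbouring C1 bears a hydrogen, a methyl group and the carboxylic acid carbon C9. In this step a hydrogen-oxygen bond forms, a carbon-carbon bond breaks, a hydrogen-oxygen bond breaks, a carbon-carbon single bond becomes a double bond, a carbon-oxygen single bond becomes a double bond and a carbon-oxygen double bond becomes a single bond; the steps of its class, steps that start from one molecule, taken from two public data sets and computed anew, all share this pattern of bonds between the same elements. In the steps of one class the same bonds change and the same ones share an atom; the members have at most 10 non-hydrogen atoms. The lone reactant `C[CH:1]([C:9](=[O:5])O)[C:3](C)(O)[OH:7]` is a carboxylic acid whose carbon C1 links the acid group to a carbon with two hydroxyl groups. C3 and C9 are each joined to C1, and each carries oxygen: O7 is one of the two hydroxyl oxygens on C3 and holds H7, while O5 is the carbonyl oxygen of the acid group, and a hydroxyl group also stands on C9. H7 leaves O7 for O5: O7-H7 breaks and O5-H7 forms. C3-C1 breaks, and the carbon skeleton splits into a two-carbon fragment and a three-carbon fragment. C3-O7 rises to a double bond, C9-C1 rises to a double bond and C9-O5 drops to a single bond. At the saddle point the reacting atoms H7, O7, C3, C1, C9 and O5 form a ring of six atoms. One product is acetic acid, `C[C:3](=[O:7])O`, in which C3 bears the carbonyl oxygen O7. The other is `C[CH:1]=[C:9](O)[OH:5]`, in which C1, with its methyl group and hydrogen, is doubly bonded to C9, and C9 holds two hydroxyl groups, one of them O5-H7. Both barriers are electronic energies in the gas phase, counted from the minimum at the reactant end of the path, on geometries from B3LYP-D3(BJ)/def2-SVP. Between B3LYP-D3(BJ)/def2-SVP and ωB97M-V/def2-TZVP this step's barrier moves by +6.1 kcal/mol: from 34.3 kcal/mol to 40.4 kcal/mol. Over 36 steps of the class, computed alike, that change has a median of +6.0 kcal/mol; its middle eight tenths run from +4.0 kcal/mol to +7.6 kcal/mol: this step lies inside that span. Take the barrier at B3LYP-D3(BJ)/def2-SVP of a next step computed alike and add the median of its class; the barrier at ωB97M-V/def2-TZVP should lie within 2.0 kcal/mol of that: it held in eight of ten or more of these steps. This step's own barriers, 34.3 kcal/mol at B3LYP-D3(BJ)/def2-SVP and 40.4 kcal/mol at ωB97M-V/def2-TZVP, differ by 6.1 kcal/mol; the sum with the median, 40.3 kcal/mol, is 0.1 kcal/mol off, within the allowance. This step is one of the 36 steps counted.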